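`O=C(c1cccc([C:2]#[N+:3][S-:1])c1)C(F)(F)F.[CH:7]#[CH:4]>>O=C(c1cccc(-[c:2]2[n:3][s:1][cH:4][cH:7]2)c1)C(F)(F)F`

`COCc1cccc([C:2]#[N+:3][S-:1])c1.[CH:7]#[CH:4]>>COCc1cccc(-[c:2]2[n:3][s:1][cH:4][cH:7]2)c1`

The pair shown is made of two reactions of a single class: from left to right as drawn, a 1,3-dipolar cycloaddition of a nitrile sulfide to an alkyne each time.

The trifluoroacetyl member and the methoxymethyl member have the same reacting atoms: C2, N3 and S1 of the nitrile sulfide unit, and C4 and C7 of ethyne. In both, the left-hand side holds two molecules: ethyne and a benzene ring bearing that unit through C2. C2 is triple-bonded to N3, and N3 is bonded to S1, with a formal positive charge on N3 and a formal negative charge on S1. The right-hand side holds one molecule, in which the benzene ring bears an isothiazole ring of five atoms. This ring contains C2, N3, S1, C4 and C7. C2-C7 and S1-C4 are the new bonds. Every pair of atoms bonded on the left-hand side is still bonded on the right-hand side, and the two formal charges are gone. C2-N3 and C7-C4, triple bonds on the left-hand side, are double bonds in the Kekulé drawing of the ring.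

The one group that is changed is the second substituent on the benzene ring: a trifluoroacetyl group in the trifluoroacetyl member, a methoxymethyl group in the methoxymethyl member. On each side it stands neither on an atom whose bonds change nor next to one, but further off: one ring carbon separates its ring carbon from the ring carbon bonded to C2.

The structures of reactants and products were optimised once, in the gas phase, and both media use them; the reaction energies compared are electronic ones, from the single level B3LYP-D3(BJ)/def2-SVP; both reaction energies are defined alike: the difference between the separate, relaxed molecules of the two sides, with the left-hand side subtracted; lower means more negative or less positive, and a lower member is named only where the two differ by more than 1.0 kcal/mol.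

In the gas phase the reaction energy of the trifluoroacetyl member is -85.0 kcal/mol and that of the methoxymethyl member -82.6 kcal/mol: a difference of 2.4 kcal/mol, and the trifluoroacetyl member lies lower.

In a conductor-like polarizable continuum model of acetonitrile, -81.0 kcal/mol is computed as the reaction energy of the trifluoroacetyl member, -78.8 kcal/mol as that of the methoxymethyl member; the difference comes to 2.2 kcal/mol, and the lower value belongs to the trifluoroacetyl member.

Run the methoxymethyl member's reaction forwards and the trifluoroacetyl member's backwards, on paper: the energy of that exchange is the methoxymethyl member's reaction energy less the trifluoroacetyl member's.

On going from the gas phase to the conductor-like model of acetonitrile the reaction energy of the trifluoroacetyl member shifts by +4.0 kcal/mol, the one of the methoxymethyl member by +3.8 kcal/mol; the difference was +2.4 kcal/mol and becomes +2.2 kcal/mol: a change of 0.2 kcal/mol.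

For this class the count runs over 363 pairs, which draw on 281 reactions: a reaction energy shifts by 3.5 kcal/mol in the median, a difference by 0.4 kcal/mol (sizes only); eight in ten differences change by 1.0 kcal/mol at most; of 186 pairs with a lower member in the gas phase, that member is still the lower in the conductor-like model of acetonitrile in 168, the other one in 6, and the call is too close in 12; this pair is part of that count.

Given a further pair from this class, estimate the difference in the conductor-like model of acetonitrile by the one in the gas phase; eight times out of ten the two lie within 1.0 kcal/mol; of the 186 ranked pairs the ranking survives in 168; for a single reaction energy the median shift is 3.5 kcal/mol, two times the difference's 0.4 kcal/mol or more; the 1.0 kcal/mol reflects how the differences scatter, not how accurate the continuum model is.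

Carried over unchanged, this pair's difference would be off by 0.2 kcal/mol, within the 1.0 kcal/mol allowed; the ranking is the same both times: the trifluoroacetyl member lies lower in the gas phase and in the conductor-like model of acetonitrile.

How often such an estimate holds was counted on some computed cases of the class; for further cases it may hold less often.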